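Let us put the two structures on the board, `[H]/N=C(\N)C/C=N/O` on the left and `[H]/N=C1/C[C@H](N)N1O` on the right, and begin where the forecaster began. The forecaster pictured the amino group wandering across the methylene bridge while the oxime nitrogen takes its seat on the amidine carbon. It reasoned that the amino nitrogen would have to bridge both carbons at the saddle point. The forecaster argued that a migration over several centres should be costly where no charge separates and no good leaving group is at hand. It thought that cutting the amidine carbon-nitrogen bond, closing a small ring with an exocyclic imine and giving up the oxime double bond would all push the barrier up. The forecaster judged the ring to be the poorer of the two minima, and it inferred that the transition state should come late and look like the closed product. From that lateness the forecaster expected a strongly stretched breaking bond, and it expected the new bond of the amino nitrogen to be the shorter of the two.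

Now we read the drawing with the labels, `[H]/N=[C:1](/C/[CH:4]=[N:6]/O)[NH2:9]>>[H]/N=[C:1]1/C[C@H:4]([NH2:9])[N:6]1O`. N9-C4 forms and C1-N6 forms, while C1-N9 breaks. C4-N6, drawn double in the open chain, drops to a single bond in the ring. The product ring has four members: C1, the methylene carbon, C4 and N6.

We start with the geometry of the saddle point, and with the bond that the amino group makes. The optimised structure has N9-C4 measuring 1.53 Å at the transition state, to be set beside N9-C4 measuring 1.45 Å at the product end of the path. The blind forecast of 1.85 Å for N9-C4 at the transition state came out 0.32 Å too long. Next we ask about the bond that the amino group gives up. Here we go from C1-N9 measuring 1.38 Å at the reactant end of the path to C1-N9 measuring 1.80 Å at the transition state. On this distance, the forecast of 2.05 Å for C1-N9 came out 0.25 Å too long. The ring-closing contact is still open on our board, and in the calculation C1-N6 at the transition state, 2.22 Å, is longer than N9-C4, 1.53 Å. The mode that carries the molecule over the top has a single imaginary frequency of 445i cm-1, and C1-N9 makes up 77% of the stretching of the three forming and breaking bonds in the imaginary mode.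

How far has each bond come? A word on the bookkeeping: the bond orders are of Wiberg's kind, in the IAO basis and the charges are IAO charges, at B3LYP-D3(BJ)/def2-SVP. Bond by bond, N9-C4 stands at 84% of its change in bond order at the transition state, and C1-N9 stands at 53% of its change in bond order. For the ring closure, C1-N6 stands at 30% of its change in bond order. We also note that on average the three forming and breaking bonds stand at 56% of their change in bond order. As to where the saddle point sits on the path, the blind forecast that the transition state would be late does not hold: the saddle point is central.

That leaves the height of the climb. Our convention comes in here: unless something else is named, an energy here is an electronic energy at ωB97M-V/def2-TZVP on geometries from B3LYP-D3(BJ)/def2-SVP in the gas phase, and a barrier is counted from the minimum at the reactant end of the path. The two minima are separated by a 17.0 kcal/mol reaction energy in electronic energy between the minima at the two ends of the path at ωB97M-V/def2-TZVP//B3LYP-D3(BJ)/def2-SVP in the gas phase. For the climb itself the calculation gives a barrier of 82.3 kcal/mol in electronic energy above the minimum at the reactant end of the path at ωB97M-V/def2-TZVP//B3LYP-D3(BJ)/def2-SVP in the gas phase. The blind forecast of 58.0 kcal/mol for the barrier in electronic energy above the minimum at the reactant end of the path at ωB97M-V/def2-TZVP//B3LYP-D3(BJ)/def2-SVP in the gas phase came out 24.3 kcal/mol too low.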